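How high is the barrier when a hydrogen passes from a carbon to palladium in this complex? The step reads as follows: `[Pd+:3]<-1([C@@H:4](C(=O)OC)[CH2:1]c2c3c(n([C@H]4[C@@H]([C@H](O)[C@H](O4)CN)O)c2)ncnc3N)<-[P:2](C)(CC[P:6]1(C)C)C>>[PdH+:3]<-1<-2(<-[CH:1](=[CH:4]2C(=O)OC)c2c3c(n(c2)[C@H]2[C@H](O)[C@H](O)[C@H](O2)CN)ncnc3N)<-[P:6](C)(CC[P:2]1(C)C)C`. What happens here is a beta-hydride elimination at cationic palladium. Pd3 carries C4, which bears a methyl ester, and its neighbour C1 bears a pyrimidine ring fused to a pyrrole ring, with an amino group on the pyrimidine. The pyrrole nitrogen of that base holds a sugar ring with oxygen in the ring, two hydroxyl groups and an aminomethyl arm. Energies and structures rest on OrbMol v2, a neural network potential. The ligands on Pd3 at the start include bis(dimethylphosphino)ethane. Which bonds take part in the change? In the drawing Pd3-H1 forms while C1-H1 breaks; C1 joins Pd3 as part of the bound alkene. The ester, the base and the sugar ring keep all their own bonds from start to end, and the amino groups and hydroxyl groups stay away from the metal in both drawings.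

The drawing leaves several matters open. What already holds H1 before it moves? It is not drawn, but at the start H1 and C1 are already held by Pd3, an agostic contact. How do the groups lie around the metal? At the start C4 stands across Pd3 from P6, at the end the former H1 from P2; rearranged forms were not examined. How do the ester and the base lie on the alkene that results? At the end the two groups on the bound alkene stand on one side of the double bond. What charge does the whole carry? The complex is a singly charged cation, computed without a counterion.

The distances then give the shape at the three points. In the starting form C1-H1 is 1.19 Å, at the top of the barrier 1.72 Å. Pd3-H1 goes from 1.59 Å at the top of the barrier to 1.57 Å in the final form. Pd3-C1 goes from 2.33 Å in the starting form to 2.26 Å at the top of the barrier. At the top of the barrier Pd3-C4 is 2.17 Å; it is 2.05 Å in the starting form and 2.36 Å in the final form. C4-C1 moves from 1.51 Å through 1.41 Å at the top of the barrier to 1.36 Å. Pd3-P2 passes from 2.25 Å through 2.34 Å at the top of the barrier to 2.39 Å, while in the starting form Pd3-P6 is 2.34 Å, at the top of the barrier 2.28 Å, in the final form 2.23 Å.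

The energies come last. OrbMol v2 approximates ωB97M-V/def2-TZVPD; a small network trained at this level on similar steps corrected the electronic energies. Electronic energies hold no zero-point energy, and a hydrogen moves in this step. The scale is gas-phase electronic energy, from the first minimum. From there the path crosses a 7.7 kcal/mol barrier. A single starting conformer lies behind the barrier. The step ends 2.3 kcal/mol above its start. This is one step of the cycle, from a complex treated as formed.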